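`FC(F)(F)[C:5]1=[C:8](C(F)(F)F)[C@:2]2(C3CC3)O[C@H:4]1[CH:9]=[CH:7]2>>FC(F)(F)[c:5]1[c:8](C(F)(F)F)[c:2](C2CC2)o[cH:4]1.[CH:7]#[CH:9]`

`FC(F)[C@@:2]12O[C@@H:4]([CH:9]=[CH:7]1)[C:5](C(F)(F)F)=[C:8]2C(F)(F)F>>FC(F)[c:2]1o[cH:4][c:5](C(F)(F)F)[c:8]1C(F)(F)F.[CH:7]#[CH:9]`

Read from left to right, both reactions drawn here are of one class: each is a retro-Diels-Alder loss of an alkyne from a 7-oxanorbornadiene to a furan.

Same in both: the bicyclic core and its labels. C2 and C4 are the bridgeheads, with an oxygen bridging them and a hydrogen on C4. Two carbon bridges also run between them. One is the C8-C5 double bond, with C8 attached to C2, C5 attached to C4 and one trifluoromethyl group on each of these two carbons. The other is the C9-C7 double bond, with C7 attached to C2, C9 attached to C4 and one hydrogen on each.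

Two bonds break, C2-C7 and C4-C9, and none forms. Reading the drawn furan, C2-C8 rises to a double bond, C5-C4 rises to a double bond and C8-C5 drops to a single bond. C9-C7 rises to a triple bond.

The one change is the group on C2. In the cyclopropyl member it is a three-membered carbon ring, attached through one of its ring carbons. In the difluoromethyl member it is a single carbon bearing two fluorines and a hydrogen. Either way, the group sits directly on a reacting atom, the bridgehead where C2-C7 breaks.

The products are acetylene, made of C7 and C9, and a furan. The furan ring holds the oxygen, C2, C8, C5 and C4, with trifluoromethyl groups on C8 and C5, hydrogen on C4, and the member's own group on C2.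

A gap is called only where it is larger than 1.0 kcal/mol; both kinds of energy rest on the geometries computed at B3LYP-D3(BJ)/def2-SVP, and the harmonic frequencies are computed there too; either member's barrier starts from the reactant at its lowest located minimum; the barriers are given at B3LYP-D3(BJ)/def2-SVP, in the gas phase, all of them; the free energies are for 298.15 K, each molecule taken as an ideal gas at 1 atm.

In electronic energy, the cyclopropyl member has a barrier of 35.4 kcal/mol and the difluoromethyl member one of 37.0 kcal/mol; between the two lies a gap of 1.6 kcal/mol, the cyclopropyl member being the lower.

In free energy the calculation gives 31.7 kcal/mol for the cyclopropyl member and 33.4 kcal/mol for the difluoromethyl member; the cyclopropyl member's is the lower by 1.7 kcal/mol.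

From electronic energy to free energy the cyclopropyl member's barrier moves by -3.7 kcal/mol and the difluoromethyl member's by -3.6 kcal/mol; the difluoromethyl member's barrier less the cyclopropyl member's makes a gap of +1.6 kcal/mol before the change and of +1.7 kcal/mol after, a move of 0.1 kcal/mol.

Taking the counted pairs of the class together, 202 pairs of 157 reactions, a gap moves by 0.2 kcal/mol in the median where a barrier moves by 3.7 kcal/mol (sizes alone), and by 0.5 kcal/mol or less in eight pairs of ten; where the gap is called in electronic energy, in 95 pairs, the order holds in free energy in 82, turns in none and is too close to call in 13; this pair is among those counted.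

Where a further pair of the class comes in, the gap in electronic energy carries over to free energy as it is, within 0.5 kcal/mol in eight cases of ten; against a gap's 0.2 kcal/mol, a barrier's own median move is 3.7 kcal/mol: twice as much or more; how true the harmonic treatment is lies outside these numbers.

Here the gap moves by 0.1 kcal/mol, which is within the allowance of 0.5 kcal/mol; the order of the two holds, with the cyclopropyl member the lower in electronic energy as in free energy.

How often such an estimate holds was counted on some computed cases of the class; for further cases it may hold less often.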